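Two aryl groups flank the reacting atoms in `N#Cc1ccc(-[n:3]2[n:2][n:7][c:8](-c3ccccc3)[n:5]2)cc1>>N#Cc1ccc([N-:3][N+:5]#[C:8]c2ccccc2)cc1.[N:2]#[N:7]`. A benzene ring bearing a cyano group para to N3 sits on N3, and an unsubstituted phenyl ring sits on C8. The cyano group stands on no reacting atom and is drawn the same on both sides of the arrow.

What holds these two groups together? A ring of five atoms, in the order N3, N2, N7, C8, N5, with C8 as its one carbon and the other four nitrogen: a tetrazole. N3 and C8 carry the substituents; N2, N7 and N5 carry none. N5 stands between N3 and C8 on one side of the ring, and the pair N2 and N7 stands between them on the other side.

Which bonds must go? Two ring bonds break, C8-N7 and N3-N2, and no new bond forms between atoms that were apart. These are the two bonds that tie the pair N2 and N7 to the rest of the ring. Cut free, that pair leaves as dinitrogen, `[N:2]#[N:7]`, with N2-N7 drawn as a triple bond.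

What is left of the ring? An open chain of three atoms, `N#Cc1ccc([N-:3][N+:5]#[C:8]c2ccccc2)cc1`, running from N3 through N5 to C8. N5 stays joined to both neighbours, C8-N5 is drawn as a triple bond, N5 has a formal positive charge and N3 a formal negative charge. The cyano-bearing aryl group is still on N3 and the phenyl ring is still on C8, so the two groups now stand at the two ends of the chain.

How high is the saddle point that separates the ring from these two products? No structure was relaxed in a solvent: each number there rests on single points at the gas-phase geometries and is set against the gas phase; energies are electronic, at B3LYP-D3(BJ)/def2-SVP, the barrier counted from the minimum at the reactant end of the path; 0.5 kcal/mol or less counts as about the same. In the calculation, this step carries a barrier of 36.3 kcal/mol in the gas phase.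

For acetonitrile, the conductor-like model raises the barrier by 1.0 kcal/mol; SMD raises it by 2.1 kcal/mol. For toluene, the conductor-like model raises the barrier by 0.6 kcal/mol; SMD raises it by 1.5 kcal/mol. In the conductor-like model the barrier comes out about the same in acetonitrile and in toluene: 0.4 kcal/mol apart.

Charges are IAO charges. The labelled atoms are the five ring atoms N3, N2, N7, C8 and N5 as drawn; at them C8-N7 and N3-N2 break, while C8-N5 and N2-N7 are drawn as triple bonds in the products. The labelled atoms bear 0.52 e less charge, whatever its sign, at the transition state than at the reactant end of the path. Take 100 steps computed alike whose labelled atoms bear over 0.10 e less charge, signs aside, at the transition state: acetonitrile in the conductor-like model lowers the barrier in 31 of them, leaves it about the same in 35 and raises it in 34; this step is among the 34 with the higher barrier; in SMD acetonitrile raises this step's barrier.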